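Begin at the reactant end of the path, before any bond has started to change. You have two separate molecules there, and this is the reaction as drawn: `FC(F)[C:3]#[N+:8][S-:4].C1CC[C:6](=[O:2])C1>>FC(F)[C:3]1=[N:8][S:4][C:6]2(CCCC2)[O:2]1`. As drawn, from left to right, this step is a 1,3-dipolar cycloaddition of a nitrile sulfide to a carbonyl group.

Take the partners one at a time. The nitrile sulfide is `FC(F)[C:3]#[N+:8][S-:4]`: a chain of three atoms, C3, N8 and S4, with C3 joined to N8 by a triple bond and N8 joined to S4 by a single bond. Formally, N8 carries the positive charge and S4 the negative one. What sits on these atoms? C3 bears a difluoromethyl group, a carbon with two fluorines and one hydrogen. N8 has its two neighbours in the chain and nothing else, and S4 is the open end, bonded to N8 alone.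

The other partner is cyclopentanone, `[O:2]=[C:6]1CCCC1`, a five-membered ring of carbons. Its carbonyl carbon is C6, double-bonded to O2. What flanks C6? Two methylene groups of the ring, so C6 carries no hydrogen, and O2 is bonded to C6 alone.

Now, what must change on the way to `FC(F)[C:3]1=[N:8][S:4][C:6]2(CCCC2)[O:2]1`? Two bonds form in the same step: C3-O2 and S4-C6. Look at the pairing: the carbon end of the chain goes to the oxygen, and the sulfur end goes to the carbonyl carbon. Does any bond break outright? As drawn, none does. C3-N8 drops to a double bond, and O2-C6 drops to a single bond, while the nitrogen-sulfur bond stays single as drawn.

Walk round the new ring of the product: C3, N8, S4, C6, O2, and back to C3. The formal charges are gone. C3 still bears the difluoromethyl group, now with O2 as its neighbour as well. C6 holds four single bonds, to O2, to S4 and to the two methylene groups, and it is the one atom shared by the new ring and the carbon ring of cyclopentanone.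

Counted from the complex of the two partners, the energies are electronic, at B3LYP-D3(BJ)/def2-SVP in the gas phase; how far a bond has come is measured by the share made of its change in Wiberg bond order from end to end of the path. The step has a barrier of 16.0 kcal/mol and a reaction energy of -20.6 kcal/mol. The saddle point has C3-O2 at 1.86 Å (bond order 0.37) and S4-C6 at 2.73 Å (bond order 0.29). 34%: so far, on the mean, the two forming bonds have come at the saddle point; over 56 steps of the class, computed alike, the median is 32%, and the middle eight tenths run from 29% to 34%: this step lies at the upper edge of that span, within a point of its end. These steps split at their median reaction energy, -23.5 kcal/mol: the more downhill half has its saddle points at a median of 31%, the other half at 32%: within a point of each other: in this class the two halves do not part; this step is of the less downhill half. From class to class: of the 154 classes computed alike, the third whose median reaction energies are the most downhill (-108.0 kcal/mol to -35.0 kcal/mol) has its classes' saddle points at a median of 26%, the middle third 39%, the third at the uphill end (-10.0 kcal/mol to +38.3 kcal/mol) 51%; this step's class, at -23.5 kcal/mol, is of the middle third; for related steps textbooks know this direction, the more downhill the earlier the saddle point, as the Hammond postulate. Eight of ten or more of the steps of this step's class keep within 3 points of its median; allow for as much on a next step of the class. On the same geometries the more reliable ωB97M-V/def2-TZVP gives this step a reaction energy of -31.9 kcal/mol. At ωB97M-V/def2-TZVP the median reaction energy for this step's class would be about -36 kcal/mol in place of -23.5 kcal/mol.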